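How high is the barrier of this step, and which of its many possible numbers do you mean?

Start with what sits on the reacting atoms in the drawing, `[CH:6]#[N+:4][CH2-:2].Fc1ccccc1[C:9]#[CH:5]>>Fc1ccccc1[C:9]1=[CH:5][CH2:2][N:4]=[CH:6]1`. On the alkyne, C9 carries the aryl ring with its ortho fluorine, and C5 is the terminal carbon with one hydrogen. In the ylide, N4 stands between C6, which has one hydrogen, and C2, the methylene end. N4 carries the formal positive charge and C2 the formal negative one. Two bonds form, C6-C9 and C2-C5. The product is a ring of five atoms with one carbon-carbon double bond and one carbon-nitrogen double bond.

As drawn, from left to right, this step is a 1,3-dipolar cycloaddition of a nitrile ylide to an alkyne.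

The forecaster reasoned that nitrile ylides were among the most reactive dipoles. It reasoned that the ground state was already distorted toward the saddle point and that the frontier orbitals lay high. The forecaster expected a low barrier against the alkyne from this. The forecaster argued that two strong single bonds would replace a weak alkyne pi bond and the high-energy dipole. The new double bond should stay conjugated with the aryl group, so the forecaster expected a large driving force.

Fix one convention first: what follows is electronic energy at ωB97M-V/def2-TZVP on geometries from B3LYP-D3(BJ)/def2-SVP in the gas phase wherever nothing else is named, with each barrier counted from the separated molecules. The calculation gives the step an 8.3 kcal/mol barrier in electronic energy above the separated molecules at ωB97M-V/def2-TZVP//B3LYP-D3(BJ)/def2-SVP in the gas phase. The blind forecast of 6.0 kcal/mol for the barrier in electronic energy above the separated molecules at ωB97M-V/def2-TZVP//B3LYP-D3(BJ)/def2-SVP in the gas phase lies 2.3 kcal/mol under the calculated value.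

Now move away from the bare electronic energy, one term at a time. The first correction brings a 9.2 kcal/mol barrier in electronic energy with zero-point energy above the separated molecules at ωB97M-V/def2-TZVP//B3LYP-D3(BJ)/def2-SVP in the gas phase. The enthalpy of activation is the enthalpy of the saddle point minus that of the starting molecules, with vibrational and thermal energy counted in. For this step the calculation has an 8.8 kcal/mol barrier in enthalpy above the separated molecules at ωB97M-V/def2-TZVP//B3LYP-D3(BJ)/def2-SVP in the gas phase. The next rung is a 20.6 kcal/mol barrier in free energy (harmonic, 1 atm) above the separated molecules at ωB97M-V/def2-TZVP//B3LYP-D3(BJ)/def2-SVP in the gas phase. Another treatment of the low modes brings a 21.3 kcal/mol barrier in free energy (low modes after Grimme, 1 atm) above the separated molecules at ωB97M-V/def2-TZVP//B3LYP-D3(BJ)/def2-SVP in the gas phase. A change of standard state brings an 18.7 kcal/mol barrier in free energy (harmonic, 1 M) above the separated molecules at ωB97M-V/def2-TZVP//B3LYP-D3(BJ)/def2-SVP in the gas phase. Both changes at once yield a 19.4 kcal/mol barrier in free energy (low modes after Grimme, 1 M) above the separated molecules at ωB97M-V/def2-TZVP//B3LYP-D3(BJ)/def2-SVP in the gas phase.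

Now keep the geometries and change the method instead. On the geometries optimised at B3LYP-D3(BJ)/def2-SVP, the saddle point's and those of the minima on both sides, the barrier in electronic energy above the separated molecules in the gas phase comes to 5.8 kcal/mol at B3LYP-D3(BJ)/def2-SVP, 7.5 kcal/mol at B3LYP-D3(BJ)/def2-TZVP, 6.0 kcal/mol at PBE0-D3(BJ)/def2-TZVP and 8.3 kcal/mol at ωB97M-V/def2-TZVP. Set against B3LYP-D3(BJ)/def2-SVP, B3LYP-D3(BJ)/def2-TZVP//B3LYP-D3(BJ)/def2-SVP raises the barrier, counted from the separated molecules, by 1.7 kcal/mol, both in electronic energy in the gas phase. Next, set against B3LYP-D3(BJ)/def2-SVP, PBE0-D3(BJ)/def2-TZVP//B3LYP-D3(BJ)/def2-SVP moves the barrier, counted from the separated molecules, by 0.2 kcal/mol, which counts as about the same, both in electronic energy in the gas phase.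

Solvent comes last: going from the gas phase to a conductor-like polarizable continuum model of acetonitrile at B3LYP-D3(BJ)/def2-SVP, in electronic energy, raises the barrier, counted from the separated molecules, by 2.0 kcal/mol. Also, going from the gas phase to the SMD (solvation model based on density) continuum model of acetonitrile at B3LYP-D3(BJ)/def2-SVP, in electronic energy, raises the barrier, counted from the separated molecules, by 1.3 kcal/mol. Then, going from the gas phase to a conductor-like polarizable continuum model of toluene at B3LYP-D3(BJ)/def2-SVP, in electronic energy, raises the barrier, counted from the separated molecules, by 1.1 kcal/mol. Finally, going from the gas phase to the SMD (solvation model based on density) continuum model of toluene at B3LYP-D3(BJ)/def2-SVP, in electronic energy, moves the barrier, counted from the separated molecules, by 0.6 kcal/mol, which counts as about the same.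

Where does the step lead? The path has a -86.9 kcal/mol reaction energy in electronic energy between the minima at the two ends of the path at B3LYP-D3(BJ)/def2-SVP in the gas phase. It also has a -91.6 kcal/mol reaction energy in electronic energy between the minima at the two ends of the path at ωB97M-V/def2-TZVP//B3LYP-D3(BJ)/def2-SVP in the gas phase. The step shows a -95.6 kcal/mol reaction energy in electronic energy between the separate, relaxed molecules of the two sides at ωB97M-V/def2-TZVP//B3LYP-D3(BJ)/def2-SVP in the gas phase. The blind forecast of -78.0 kcal/mol for the reaction energy in electronic energy between the separate, relaxed molecules of the two sides at ωB97M-V/def2-TZVP//B3LYP-D3(BJ)/def2-SVP in the gas phase lies 17.6 kcal/mol over the calculated value.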